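Let us begin with what the forecaster could see, and what it could not. It had the structures, the list of bonds that change, the level and the medium. It had no number of the calculation: you should keep that in mind as we go. Here is the step in front of it: `CC(C)=[C:5]([NH2+:7]c1ccc(Cl)cc1)[O-:2].[OH2:6]>>CC(C)=[C:5]([NH:7]c1ccc(Cl)cc1)[OH:2].[OH2:6]`.

As drawn, from left to right, this step is a proton transfer step of an addition of a nitrogen nucleophile to a heterocumulene (the proton moves in the zwitterion over one relay molecule).

To fix the names, partner A is `CC(C)=[C:5]([O-:2])[NH2+:7]c1ccc(Cl)cc1`, which bears O2, C5, N7 and H7, and partner B is `[OH2:6]`, which bears H6 and O6. Now read the drawing with me. In partner A, C5 is double-bonded to a carbon bearing two methyl groups. C5 also carries O2, drawn with a formal negative charge, and N7, drawn with a formal positive charge. N7 bears H7 and a para-chlorophenyl ring. Which bonds must change? Two bonds form, H7-O6 and O2-H6, and two break, H7-N7 and O6-H6. So H7 passes from N7 to O6, and H6 passes from O6 to O2. On the product side, both formal charges are gone.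

What would you make of this with no computer at hand? The forecaster reasoned that the proton on N7 would leave easily, since the ring would stabilise the neutral nitrogen by conjugation and the chlorine would withdraw further. It judged that O2 would be a strong base and would pull the water proton in readily. It reasoned that cancelling the two opposite charges should run downhill, so the transition state should lie early and the barrier should be low. The forecaster expected the nitrogen proton to be the more labile one. H6 should therefore have only begun to leave O6 at the transition state, and it should still sit closer to O6 than to O2. The O6-H6 bond would then be stretched only slightly beyond a normal covalent distance, and O2-H6 would still be noticeably long.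

Now to the calculation, and to the climb. Barriers are counted from the complex of the two partners; the geometries were optimised in that medium too; unless something else is named they are given in electronic energy, in a conductor-like polarizable continuum model of water, at ωB97M-V/def2-TZVP//B3LYP-D3(BJ)/ma-def2-SVP (with p functions on hydrogen). In the calculation, with the saddle point and the minima on both sides kept as optimised at B3LYP-D3(BJ)/ma-def2-SVP (with p functions on hydrogen), the barrier in electronic energy above the complex of the two partners in a conductor-like polarizable continuum model of water comes to 5.4 kcal/mol at B3LYP-D3(BJ)/ma-def2-SVP (with p functions on hydrogen), 6.1 kcal/mol at B3LYP-D3(BJ)/def2-TZVP, 5.1 kcal/mol at M06-2X/def2-TZVP, 4.3 kcal/mol at PBE0-D3(BJ)/def2-TZVP and 6.2 kcal/mol at ωB97M-V/def2-TZVP. The blind forecast of 5.0 kcal/mol for the barrier in electronic energy above the complex of the two partners at ωB97M-V/def2-TZVP//B3LYP-D3(BJ)/ma-def2-SVP (with p functions on hydrogen) in a conductor-like polarizable continuum model of water came out 1.2 kcal/mol too low, which counts as a hit. And the other end of the path? Next comes a reaction energy of -14.4 kcal/mol in electronic energy between the minima at the two ends of the path at ωB97M-V/def2-TZVP//B3LYP-D3(BJ)/ma-def2-SVP (with p functions on hydrogen) in a conductor-like polarizable continuum model of water.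

What sort of point is the top of that climb? The optimised structure has a single imaginary frequency of 1182i cm-1. Which atoms carry that motion? O6-H6 makes up 41% of the stretching of the four forming and breaking bonds in the imaginary mode, and O2-H6 makes up 40% of the stretching of the four forming and breaking bonds in the imaginary mode. You can also read the path itself: along the path O2-H6 and O6-H6 change together, and along the path the bonds change in one stage.

Let us go through the bonds one at a time. Start with the bond that H6 leaves: the calculation has an O6-H6 distance of 1.00 Å at the reactant end of the path and an O6-H6 distance of 1.24 Å at the transition state. The forecast of 1.14 Å for O6-H6 came out 0.10 Å too short, which counts as a hit. The new bond of H6 comes next, with an O2-H6 distance of 0.99 Å at the product end of the path and an O2-H6 distance of 1.18 Å at the transition state. Turning to that bond, the forecast of 1.30 Å for O2-H6 came out 0.12 Å too long. The guess that H6 would still sit closer to O6 than to O2 does not hold. And H7? The bond it leaves comes with an H7-N7 distance of 1.04 Å at the reactant end of the path and an H7-N7 distance of 1.16 Å at the transition state. Its new bond to O6 shows an H7-O6 distance of 1.40 Å and an H7-O6 distance of 0.97 Å at the product end of the path.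

What does it cost the partners to reach this shape? In the calculation, the electronic distortion energy of partner B at B3LYP-D3(BJ)/ma-def2-SVP (with p functions on hydrogen) in a conductor-like polarizable continuum model of water, 25.8 kcal/mol, is larger than that of partner A, 9.9 kcal/mol. Set against that stands an electronic interaction energy of -38.4 kcal/mol between the two distorted partners at the transition state at B3LYP-D3(BJ)/ma-def2-SVP (with p functions on hydrogen) in a conductor-like polarizable continuum model of water.

How much charge moves? Here you need a definition: charges are IAO charges and bond orders are Wiberg bond orders in the IAO basis, at B3LYP-D3(BJ)/ma-def2-SVP (with p functions on hydrogen). Partner A has given up 0.12 e of charge at the transition state, and partner B has taken up 0.12 e of charge at the transition state. On the receiving oxygen of H6, the calculation has a charge of -0.66 e on O2 at the reactant end of the path and a charge of -0.60 e on O2 at the transition state. The water oxygen comes with a charge of -0.76 e on O6 at the reactant end of the path and a charge of -0.79 e on O6 at the transition state.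

Finally, how far has each bond come? The two bonds that break carry a bond order of 0.58 for H7-N7 and a bond order of 0.42 for O6-H6. The two that form carry a bond order of 0.30 for H7-O6 and a bond order of 0.46 for O2-H6. As for the share of the way covered, O6-H6 has covered 50% of the way to its product bond order, and O2-H6 has covered 52% of the way to its product bond order. On the side of H7, H7-N7 has covered 26% of the way to its product bond order, and H7-O6 has covered 27% of the way to its product bond order. So the guess that the nitrogen proton would move more readily does not hold: at the transition state H6 is ahead of H7. The four forming and breaking bonds have made 39% of their change in bond order on average. The blind forecast that the transition state would be early holds: the transition state is early.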